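`CC(=O)O/[CH:7]=[CH:2]\[CH2:8][O:9][CH:6]=[CH2:5]`

The ring in which everything happens has six members: C5, C6, O9, C8, C2 and C7. In the reactant `CC(=O)O/[CH:7]=[CH:2]\[CH2:8][O:9][CH:6]=[CH2:5]` five of its six links already exist. C5 is joined to C6 by a double bond, C6 to O9 and O9 to C8 by single bonds, C8 to C2 by a single bond, and C2 to C7 by a double bond. C7 also carries the acetoxy group. Only the link between the two ends, C5 and C7, is missing.

The product `CC(=O)O[C@@H:7]([CH2:5][CH:6]=[O:9])[CH:2]=[CH2:8]` tells what has to change. C5-C7 forms, and O9-C8 breaks. Around them the double bonds move over by one place. C6-O9 rises to a double bond and becomes the aldehyde group. C8-C2 rises to a double bond and becomes the vinyl group. C5-C6 drops to a single bond. C2-C7 drops to a single bond. C7 ends as a carbon with four different neighbours. In the calculation the six reacting atoms take a chair shape at the transition state.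

Several things are open. How are the two sigma bonds, the one made and the one lost, spread over the path? Where on the path does the transition state lie? How high is it?

Two conventions come in ahead of the numbers. For the energies, the level is B3LYP-D3(BJ)/def2-SVP in the gas phase and the energies are given in electronic energy, unless something else is named; a barrier is counted from the minimum at the reactant end of the path. For the bonds, the bond orders are of Wiberg's kind, in the IAO basis.

Where do the ends C5 and C7 stand at the start of the stretch, and what holds O9 to C8 there? The computed path shows that at 2% of the stretch of the path in which the bonds change the electronic energy at B3LYP-D3(BJ)/def2-SVP in the gas phase is 12.4 kcal/mol above the minimum at the reactant end of the path, with C5-C7 at 2.69 Å (bond order 0.04), O9-C8 at 1.50 Å (0.86).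

Is there a pause between the bond changes, or do they run through as one event? According to the calculation, along the path the bonds change in one stage.

How do the bond being lost and the bond being made each move through that stretch? Each has a midpoint on the path: O9-C8 is half changed at 36% of the stretch of the path in which the bonds change, and C5-C7 is half changed at 56% of that stretch.

Where between these marks is the top of the profile? In the computed profile the transition state comes at 40% of that stretch. At that place at 40% of the stretch of the path in which the bonds change the electronic energy at B3LYP-D3(BJ)/def2-SVP in the gas phase is 26.2 kcal/mol above the minimum at the reactant end of the path, with C5-C7 at 2.36 Å (bond order 0.29), O9-C8 at 1.96 Å (0.41). As for the standing of the two bonds there, at the transition state, C5-C7 is less advanced than O9-C8. Over all the bond changes of the ring, judged by how far the bond changes have come, the transition state is central.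

How high is the top? The optimised saddle point stands for a barrier of 26.2 kcal/mol in electronic energy above the minimum at the reactant end of the path at B3LYP-D3(BJ)/def2-SVP in the gas phase. A single-point energy on the same geometries yields a barrier of 31.3 kcal/mol in electronic energy above the minimum at the reactant end of the path at ωB97M-V/def2-TZVP//B3LYP-D3(BJ)/def2-SVP in the gas phase.

What remains is the far side of the top. There the thing to look at is the contact between C5 and C7, now the shorter of the two distances to watch against the gap between O9 and C8? The path supplies the point: at 73% of the stretch of the path in which the bonds change the electronic energy at B3LYP-D3(BJ)/def2-SVP in the gas phase is 14.2 kcal/mol above the minimum at the reactant end of the path, with C5-C7 at 1.97 Å (bond order 0.69), O9-C8 at 2.27 Å (0.11).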